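What sits on the reacting atoms in `[CH:8]#[N+:9][NH-:6].CC(=O)N(C)[C:3](C)=[CH2:7]>>CC(=O)N(C)[C@:3]1(C)[CH:8]=[N:9][NH:6][CH2:7]1`? The first molecule is `[CH:8]#[N+:9][NH-:6]`, a chain of three atoms with N9 in the middle. C8 carries one hydrogen and a triple bond to N9, which bears a formal positive charge. N6 bears a formal negative charge and one hydrogen. The second molecule is `CC(=O)N(C)[C:3](C)=[CH2:7]`. Its alkene carbon C3 carries a methyl group and an amide nitrogen, and that nitrogen bears a methyl group and an acetyl group. C7 is the methylene end of the alkene.

As drawn, from left to right, this step is a 1,3-dipolar cycloaddition of a nitrile imine to an alkene.

Which atoms join? The carbon end of the chain meets the substituted alkene carbon, and the new bond C8-C3 forms. The nitrogen end meets the methylene end, and the new bond N6-C7 forms. C3-C7 drops to a single bond, and C8-N9 is drawn as a double bond on the product side.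

What does the product look like? It is `CC(=O)N(C)[C@:3]1(C)[CH:8]=[N:9][NH:6][CH2:7]1`, a five-membered ring of C3, C8, N9, N6 and C7. The product carries no formal charge, and C3 is drawn as a stereocentre bearing the methyl group and the amide nitrogen.

As its zero a barrier has the separated molecules; the structures are the gas-phase ones throughout, and a solvent model is laid on them in single-point calculations; all barriers rest on electronic energies from B3LYP-D3(BJ)/def2-SVP.

From the gas phase to a conductor-like polarizable continuum model of toluene this step's barrier goes from 9.5 kcal/mol to 10.7 kcal/mol: a change of +1.2 kcal/mol.

Looking at all 217 counted steps of this class, the shift of the barrier has +1.2 kcal/mol as its median and +0.8 kcal/mol to +1.7 kcal/mol as the span of eight in ten; this step, itself counted, lies within that span.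

Where a further step of this class comes in, its barrier in the gas phase plus 1.2 kcal/mol stands for the one in the conductor-like model of toluene; the margin on that is 0.5 kcal/mol, the span's greatest distance from the median; the margin is as wide as the shift scatters in the class and says nothing of a model's accuracy.

For the step at hand, 9.5 kcal/mol plus 1.2 kcal/mol gives 10.7 kcal/mol, the very value computed in the conductor-like model of toluene, to the tenth; with nothing added the gap would be 1.2 kcal/mol.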